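The forecaster pictured one cyclic transition state on seeing `C[C@@H:8]1[C:9](=O)[O:4][CH2:2][CH:3]=[C:5]1c1ccccc1>>C/[CH:8]=[C:5](\c1ccccc1)[CH:3]=[CH2:2].O=[C:9]=[O:4]`, with two ring bonds stretching at once. I want to test that picture, so I start from the drawing. The step drawn here, read from left to right, is a retro-hetero-Diels-Alder loss of carbon dioxide from a 3,6-dihydro-2-pyranone to a diene.

I read the atoms one by one. The drawn ring has six atoms. C8 bears a methyl group and is bonded to C9 and C5. C9 bears the carbonyl oxygen and is bonded to O4. O4 is bonded to the methylene carbon C2, and C2 is bonded to C3. C3 and C5 share the ring double bond, and C5 bears the phenyl group. Two bonds break: C8-C9 and C2-O4. C9 leaves with O4 and the carbonyl oxygen as carbon dioxide. C8-C5 rises to a double bond. C3-C2 rises to a double bond, and so does O4-C9. C5-C3 drops to a single bond. The diene runs C8, C5, C3, C2.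

Now the reasoning from the structures. The forecaster reasoned that the phenyl group on C5 would set the timing. It reasoned that stretching C2-O4 would build positive character at C2, which would spread through C3 onto C5. It expected the carbonyl to buffer the departing oxygen. Stretching C8-C9 should give only a methyl-substituted allylic character. The forecaster thought that carbon-carbon bond stiffer and less polarizable. It expected C2-O4 to end up noticeably longer than C8-C9 at the transition state. The forecaster guessed a definite length for each bond.

The height came next for the forecaster. It reasoned that two ring bonds would have to weaken before the new double bonds and the freed carbon dioxide paid back the cost. It expected conjugation of the emerging diene with the phenyl group to lower the barrier somewhat. The forecaster guessed a free-energy barrier from that balance. It judged the transition state central, with both bonds partly broken and the diene partly formed.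

Now the calculation. I start with the carbon-carbon bond. The optimised structures have C8-C9 at 1.53 Å at the reactant end of the path and C8-C9 at 1.76 Å at the transition state. The forecast of 2.10 Å for C8-C9 came out 0.34 Å too long.

I move to the carbon-oxygen bond. The same two structures have C2-O4 at 1.43 Å at the reactant end of the path and C2-O4 at 2.19 Å at the transition state. The forecast of 2.15 Å for C2-O4 came out 0.04 Å too short, which counts as a hit.

What motion carries the molecule over the top? The transition state has a single imaginary frequency of 489i cm-1. Of the stretching of the two breaking bonds in the imaginary mode, C8-C9 makes up 53%.

How far has each bond come? I need a measure for that, and by bond order is meant the Wiberg bond order in the IAO basis, by charge the IAO charge, at B3LYP-D3(BJ)/def2-SVP. The calculation has a bond order of 0.63 for C8-C9 at the transition state and a bond order of 0.28 for C2-O4. The remaining bonds of the ring carry a bond order of 1.22 for C8-C5, a bond order of 1.52 for C3-C2 and a bond order of 1.51 for O4-C9. The ring double bond stands at a bond order of 1.37 for C5-C3. C8-C9 stands at 33% of its change in bond order. C2-O4 stands at 70% of its change in bond order.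

So what does the transition state look like as a whole? On average the two breaking bonds stand at 51% of their change in bond order. The blind forecast that the transition state would be central holds: this is a central transition state. C2-O4 is further along than C8-C9 at the transition state. I note a synchronicity of 0.64 at the transition state. Along the path the bonds change in one stage.

Last comes the energy. Energies are given in free energy (low modes after Grimme, 1 atm) at ωB97M-V/def2-TZVP//B3LYP-D3(BJ)/def2-SVP in the gas phase, unless something else is named, and a barrier is counted from the minimum at the reactant end of the path. For the whole step I get a reaction energy in free energy (low modes after Grimme, 1 atm) between the minima at the two ends of the path at ωB97M-V/def2-TZVP//B3LYP-D3(BJ)/def2-SVP in the gas phase that comes to -7.3 kcal/mol. The step itself has a barrier in free energy (low modes after Grimme, 1 atm) above the minimum at the reactant end of the path at ωB97M-V/def2-TZVP//B3LYP-D3(BJ)/def2-SVP in the gas phase that comes to 38.6 kcal/mol. The blind forecast of 37.0 kcal/mol for the barrier in free energy (low modes after Grimme, 1 atm) above the minimum at the reactant end of the path at ωB97M-V/def2-TZVP//B3LYP-D3(BJ)/def2-SVP in the gas phase came out 1.6 kcal/mol too low, which counts as a hit.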